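In `CCO[C@H:6]1[C:2](=O)[C:7](C)=[C:5]1C>>CCO/[CH:6]=[C:5](/C)[C:7](C)=[C:2]=O`, the bond that has to break is C2-C6, and no new bond forms. C2-C7 rises to a double bond. C5-C6 rises to a double bond as well. C7-C5 drops to a single bond. The ring of the reactant has four atoms, and the product has no ring. The ethoxy group stands on C6, a methyl group stands on each of C5 and C7, and the carbonyl oxygen stands on C2.

As drawn, from left to right, this step is an electrocyclic ring opening of a cyclobutenone to a vinylketene.

How high is the climb to the saddle point of this step, and which number earns the name of barrier? Does that number stay put when one kind of energy gives way to another? Does it stay put when the same geometries go to another level? Energies are given in electronic energy at ωB97M-V/def2-TZVP//B3LYP-D3(BJ)/def2-SVP in the gas phase, unless something else is named, and a barrier is counted from the reactant at its lowest located minimum. For this saddle point, the calculation finds a 38.8 kcal/mol barrier in electronic energy above the reactant at its lowest located minimum at ωB97M-V/def2-TZVP//B3LYP-D3(BJ)/def2-SVP in the gas phase.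

What happens once zero-point energy enters? The step then has a 36.8 kcal/mol barrier in electronic energy with zero-point energy above the reactant at its lowest located minimum at ωB97M-V/def2-TZVP//B3LYP-D3(BJ)/def2-SVP in the gas phase. For comparison, going from electronic energy to electronic energy with zero-point energy at B3LYP-D3(BJ)/def2-SVP in the gas phase lowers the barrier, counted from the reactant at its lowest located minimum, by 2.1 kcal/mol.

The next kind of energy is enthalpy. The enthalpy of activation is the enthalpy of the saddle point minus that of the reactant, each being the electronic energy with the zero-point and thermal terms on top. This step comes out with a 36.9 kcal/mol barrier in enthalpy above the reactant at its lowest located minimum at ωB97M-V/def2-TZVP//B3LYP-D3(BJ)/def2-SVP in the gas phase. Beside that figure, going from electronic energy to enthalpy at B3LYP-D3(BJ)/def2-SVP in the gas phase lowers the barrier, counted from the reactant at its lowest located minimum, by 1.9 kcal/mol.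

And the free energy? In the harmonic treatment, the computed step has a 36.5 kcal/mol barrier in free energy (harmonic, 1 atm) above the reactant at its lowest located minimum at ωB97M-V/def2-TZVP//B3LYP-D3(BJ)/def2-SVP in the gas phase. For the same change of kind, going from electronic energy to free energy (harmonic, 1 atm) at B3LYP-D3(BJ)/def2-SVP in the gas phase lowers the barrier, counted from the reactant at its lowest located minimum, by 2.4 kcal/mol.

What becomes of the figure when the low modes get their own treatment? The saddle point then stands at a 36.5 kcal/mol barrier in free energy (low modes after Grimme, 1 atm) above the reactant at its lowest located minimum at ωB97M-V/def2-TZVP//B3LYP-D3(BJ)/def2-SVP in the gas phase. Once more for comparison, going from electronic energy to free energy (low modes after Grimme, 1 atm) at B3LYP-D3(BJ)/def2-SVP in the gas phase lowers the barrier, counted from the reactant at its lowest located minimum, by 2.3 kcal/mol.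

What remains is the standard state. The harmonic treatment on the molar scale yields a 36.5 kcal/mol barrier in free energy (harmonic, 1 M) above the reactant at its lowest located minimum at ωB97M-V/def2-TZVP//B3LYP-D3(BJ)/def2-SVP in the gas phase. The treatment of the low modes on that scale yields a 36.5 kcal/mol barrier in free energy (low modes after Grimme, 1 M) above the reactant at its lowest located minimum at ωB97M-V/def2-TZVP//B3LYP-D3(BJ)/def2-SVP in the gas phase.

What do other levels make of the same saddle point? Side by side, with the saddle point and the minima on both sides kept as optimised at B3LYP-D3(BJ)/def2-SVP, the barrier in electronic energy above the reactant at its lowest located minimum in the gas phase comes to 35.8 kcal/mol at B3LYP-D3(BJ)/def2-SVP, 36.0 kcal/mol at B3LYP-D3(BJ)/6-31G(d), 39.3 kcal/mol at M06-2X/6-31G(d), 37.1 kcal/mol at PBE0-D3(BJ)/def2-TZVP and 38.8 kcal/mol at ωB97M-V/def2-TZVP. Taking the changes one at a time, in electronic energy in the gas phase, the change from B3LYP-D3(BJ)/def2-SVP to B3LYP-D3(BJ)/6-31G(d)//B3LYP-D3(BJ)/def2-SVP moves the barrier, counted from the reactant at its lowest located minimum, by 0.2 kcal/mol, which counts as about the same. Then, in electronic energy in the gas phase, the change from B3LYP-D3(BJ)/def2-SVP to M06-2X/6-31G(d)//B3LYP-D3(BJ)/def2-SVP raises the barrier, counted from the reactant at its lowest located minimum, by 3.6 kcal/mol. Finally, in electronic energy in the gas phase, the change from B3LYP-D3(BJ)/def2-SVP to PBE0-D3(BJ)/def2-TZVP//B3LYP-D3(BJ)/def2-SVP raises the barrier, counted from the reactant at its lowest located minimum, by 1.4 kcal/mol.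

Where does the step lead?

The step has a reaction energy in electronic energy between the minima at the two ends of the path at B3LYP-D3(BJ)/def2-SVP in the gas phase that comes to 0.7 kcal/mol.

The path shows a reaction energy in electronic energy between the minima at the two ends of the path at ωB97M-V/def2-TZVP//B3LYP-D3(BJ)/def2-SVP in the gas phase that comes to 4.4 kcal/mol.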